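`C/[N:4]=[C:2](\c1ccoc1)[O:1][c:3]1ccccc1`

Start with what sits on the reacting atoms. C2 carries a furan ring, a single bond to O1 and a double bond to N4. N4 bears a methyl group, and O1 bears a phenyl ring through its carbon C3. Here is the step as drawn: `C/[N:4]=[C:2](\c1ccoc1)[O:1][c:3]1ccccc1>>C[N:4]([C:2](c1ccoc1)=[O:1])[c:3]1ccccc1`.

The step drawn here, read from left to right, is a Chapman rearrangement.

What has to change? C3-O1 breaks and C3-N4 forms, so the phenyl ring moves from O1 to N4. O1-C2 rises to a double bond, and C2-N4 drops to a single bond.

What should you expect from these structures? The forecaster pictured C3 with partial bonds to both O1 and N4. It expected the attacked ring to take on some anionic character. A plain phenyl ring should offer no substituent to stabilize that charge. The forecaster judged N4 to be only modestly basic. It reasoned that the furyl group would not help accept charge. It expected the developing carbonyl at C2 to stabilize the transition state somewhat. The forecaster argued that the amide on the right should be strongly preferred, with its strong carbonyl and the lone pair of N4 delocalized into it. It expected the lost conjugation between phenyl and oxygen to moderate that gain a little.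

So how high is the climb? Energies are given in electronic energy at ωB97M-V/def2-TZVP//B3LYP-D3(BJ)/def2-SVP in the gas phase, unless something else is named, and a barrier is counted from the reactant at its lowest located minimum. For the saddle point of this step, the calculation gives a 40.7 kcal/mol barrier in electronic energy above the reactant at its lowest located minimum at ωB97M-V/def2-TZVP//B3LYP-D3(BJ)/def2-SVP in the gas phase. On the height of the climb, the blind forecast of 38.0 kcal/mol for the barrier in electronic energy above the reactant at its lowest located minimum at ωB97M-V/def2-TZVP//B3LYP-D3(BJ)/def2-SVP in the gas phase lies 2.7 kcal/mol under the calculated value.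

Now walk through the kinds of energy. What does zero-point energy do? You arrive at a 39.0 kcal/mol barrier in electronic energy with zero-point energy above the reactant at its lowest located minimum at ωB97M-V/def2-TZVP//B3LYP-D3(BJ)/def2-SVP in the gas phase. Seen as a shift, going from electronic energy to electronic energy with zero-point energy at B3LYP-D3(BJ)/def2-SVP in the gas phase lowers the barrier, counted from the reactant at its lowest located minimum, by 1.7 kcal/mol. Enthalpy comes next, with a 39.0 kcal/mol barrier in enthalpy above the reactant at its lowest located minimum at ωB97M-V/def2-TZVP//B3LYP-D3(BJ)/def2-SVP in the gas phase.

Next comes the quantity that governs the rate of a step: the difference between the transition state and the reactant once heat and entropy are counted in. With harmonic vibrations you find a 39.8 kcal/mol barrier in free energy (harmonic, 1 atm) above the reactant at its lowest located minimum at ωB97M-V/def2-TZVP//B3LYP-D3(BJ)/def2-SVP in the gas phase. As a shift, going from electronic energy to free energy (harmonic, 1 atm) at B3LYP-D3(BJ)/def2-SVP in the gas phase moves the barrier, counted from the reactant at its lowest located minimum, by 1.0 kcal/mol, which counts as about the same. Treat the low modes after Grimme and you find a 39.2 kcal/mol barrier in free energy (low modes after Grimme, 1 atm) above the reactant at its lowest located minimum at ωB97M-V/def2-TZVP//B3LYP-D3(BJ)/def2-SVP in the gas phase. The same treatment, seen as a shift, is this: going from electronic energy to free energy (low modes after Grimme, 1 atm) at B3LYP-D3(BJ)/def2-SVP in the gas phase lowers the barrier, counted from the reactant at its lowest located minimum, by 1.6 kcal/mol. Change the standard state and the harmonic treatment shows a 39.8 kcal/mol barrier in free energy (harmonic, 1 M) above the reactant at its lowest located minimum at ωB97M-V/def2-TZVP//B3LYP-D3(BJ)/def2-SVP in the gas phase. The Grimme treatment shows a 39.2 kcal/mol barrier in free energy (low modes after Grimme, 1 M) above the reactant at its lowest located minimum at ωB97M-V/def2-TZVP//B3LYP-D3(BJ)/def2-SVP in the gas phase.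

From where do you count? So far the zero has been the reactant at its lowest located minimum. Count from the minimum at the reactant end of the path and you get a 40.3 kcal/mol barrier in electronic energy above the minimum at the reactant end of the path at ωB97M-V/def2-TZVP//B3LYP-D3(BJ)/def2-SVP in the gas phase.

Where does the step lead? The step has a reaction energy of -16.1 kcal/mol in electronic energy between the minima at the two ends of the path at ωB97M-V/def2-TZVP//B3LYP-D3(BJ)/def2-SVP in the gas phase. You also meet a reaction energy of -16.9 kcal/mol in electronic energy between the minima at the two ends of the path at B3LYP-D3(BJ)/def2-SVP in the gas phase. The calculation also holds a reaction energy of -20.3 kcal/mol in electronic energy between the separate, relaxed molecules of the two sides at ωB97M-V/def2-TZVP//B3LYP-D3(BJ)/def2-SVP in the gas phase. The blind forecast of -17.0 kcal/mol for the reaction energy in electronic energy between the separate, relaxed molecules of the two sides at ωB97M-V/def2-TZVP//B3LYP-D3(BJ)/def2-SVP in the gas phase lies 3.3 kcal/mol over the calculated value.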